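How do the two reactants in `C(O)(C[C@H](NC(Cn1ccc2ccc(N3CCNCC3)cc2c1=O)=O)[C:2]#[CH:9])=O.[N-:7]=[N+:5]=[N:6]c1ccc(OC)cc1>>C(=O)(Cn1ccc2ccc(N3CCNCC3)cc2c1=O)N[C@H]([c:2]1[cH:9][n:7][n:5][n:6]1-c1ccc(OC)cc1)CC(=O)O` join, and how high does the step stand?

In the substrate, C9 is the terminal alkyne carbon and carries one hydrogen. C2 is bonded to a stereocentre that bears the amide nitrogen and a methylene arm with the carboxylic acid on it. In the anisyl azide, N6 is bonded to the aromatic ring, with the methoxy group para to it; N5 is the central azide nitrogen and N7 the terminal one. The drawing shows a cycloaddition of an azide to a terminal alkyne that gives the 1,5-triazole. C9-N7 and C2-N6 are the two bonds that form, and they close the triazole ring. In the product, the aromatic ring on N6 and the side chain on C2 stand on neighbouring ring atoms.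

The forecaster was given the structures, the changing bonds, the method and the questions, and no number. The forecaster reasoned that the azide and both alkyne carbons must bend, and that this distortion would be the main cost. The forecaster argued that the para-methoxy group and the pull of the propargylic substituents should lower the barrier a little. It thought that the side chain next to N6 would raise the barrier somewhat. The forecaster assumed that attraction between the two large reactants would be lost at the saddle point, and that this would raise the barrier further. The forecaster reasoned that unencumbered C9 and N7 could approach closely, and that C9-N7 would be the shorter forming bond. It expected the substituents at C2 and N6 to hold C2-N6 back as the longer one. The neural network potential OrbMol v2 provided structures and energies. The potential imitates ωB97M-V/def2-TZVPD. A small network trained on like steps at the potential's target DFT level corrected both geometries and energies.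

The optimised saddle point has C9-N7 of length 2.12 Å and C2-N6 at 2.15 Å in the transition structure. On the C9-N7 distance: the guess of 2.05 Å for C9-N7 came out 0.07 Å too short. The guess of 2.24 Å for C2-N6 came out 0.09 Å too long.

How far have the bonds changed in this structure? Charges and Wiberg bond orders were taken from GFN2-xTB. The two new contacts show a bond order of 0.29 for C9-N7 in the transition structure and a bond order of 0.24 for C2-N6. Inside the two partners the same structure has a bond order of 2.58 for C9-C2, a bond order of 1.45 for N6-N5 and a bond order of 2.07 for N5-N7.

How high is the step? The scale is gas-phase electronic energy, from the partners' complex. The calculation puts this step at a 25.5 kcal/mol barrier. The blind forecast of 24.0 kcal/mol for the barrier came out 1.5 kcal/mol too low. For the step as a whole, the computed result is a -65.1 kcal/mol reaction energy, from the first minimum to the last. Only one starting conformer and arrangement of the partners was followed.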